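`CN(C)C(=O)[N-:1]/[N+:7](C)=[N:2]/C.C[C:8]#[CH:5]>>CN(C)C(=O)[N:1]1[N:7](C)[N:2](C)[C:8](C)=[CH:5]1`

`C/[N:2]=[N+:7](\C)[N-:1]c1cccc(Cl)c1.C[C:8]#[CH:5]>>C[N:2]1[N:7](C)[N:1](c2cccc(Cl)c2)[CH:5]=[C:8]1C`

Read from left to right, both reactions drawn here are of one class: each is a 1,3-dipolar cycloaddition of an azimine to an alkyne.

The single change between the two structures is the group on N1: the dimethylcarbamoyl member carries a dimethylcarbamoyl group there, and the 3-chlorophenyl member a 3-chlorophenyl group. In the dimethylcarbamoyl member, N1 is bonded to a carbonyl carbon that also bears a dimethylamino nitrogen; in the 3-chlorophenyl member, N1 is bonded to a carbon of a benzene ring with a chlorine meta to that carbon. Everything else in the drawings is common to the two members. Each azimine is a chain of three nitrogens. N1, at one end, bears the formal negative charge; N7, in the middle, bears the formal positive charge and a methyl group; N2, at the other end, is doubly bonded to N7 and bears a methyl group. The partner in both reactions is propyne, whose terminal carbon C5 bears a hydrogen and whose inner carbon C8 bears a methyl group. Two bonds form, N2-C8 and N1-C5, and no bond breaks. N2-N7 drops to a single bond, and C8-C5, a triple bond in propyne, is a double bond in the product. N1 is thus an atom that takes up a new bond, and the changed group stands directly on it. Each product is a neutral five-membered ring of N1, N7, N2, C8 and C5, with methyl groups on N7, N2 and C8 and a hydrogen on C5.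

A barrier means, for both members, the height above the separated molecules; each structure is optimised at B3LYP-D3(BJ)/def2-SVP, and the harmonic frequencies are computed on it at the same level; every barrier below is computed at B3LYP-D3(BJ)/def2-SVP in the gas phase; a gap is called only where it is larger than 1.0 kcal/mol; 298.15 K and 1 atm, ideal gas, are the conditions of the free energies; from two separated molecules a barrier in free energy also counts the free motion that is lost when the two move as one at the saddle point, which the electronic energy leaves out.

The dimethylcarbamoyl member's barrier stands at 11.6 kcal/mol and the 3-chlorophenyl member's at 14.5 kcal/mol in electronic energy: the two lie 2.9 kcal/mol apart, and the dimethylcarbamoyl member has the lower barrier.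

The dimethylcarbamoyl member comes to a barrier of 25.7 kcal/mol in free energy, the 3-chlorophenyl member to one of 27.4 kcal/mol; between the two lies a gap of 1.7 kcal/mol, the dimethylcarbamoyl member being the lower.

From electronic energy to free energy the dimethylcarbamoyl member's barrier moves by +14.1 kcal/mol and the 3-chlorophenyl member's by +12.9 kcal/mol: the gap (the 3-chlorophenyl member's barrier less the dimethylcarbamoyl member's) goes from +2.9 kcal/mol to +1.7 kcal/mol and so moves by 1.2 kcal/mol.

Over 532 counted pairs, made of 359 reactions of this class, a barrier's move has a median size of 13.1 kcal/mol, a gap's move one of 0.5 kcal/mol, and eight of ten gaps move by no more than 1.0 kcal/mol; of the 355 pairs whose gap is called in electronic energy, the order in free energy is the same in 315, the reverse in 1 and too close to call in 39; the count takes in this pair too.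

When a further pair of the class is taken up, carry the gap over from electronic energy to free energy unchanged and allow 1.0 kcal/mol, which covers eight cases of ten; a single barrier is another matter: its median move, 13.1 kcal/mol, is at least twice the gap's, 0.5 kcal/mol; how true the harmonic treatment is lies outside these numbers.

The gap of this pair moves by 1.2 kcal/mol, which lies beyond the 1.0 kcal/mol that covers eight cases of ten; the dimethylcarbamoyl member has the lower barrier in electronic energy and in free energy alike: the order holds.

How often such an estimate holds was counted on some computed cases of the class; for further cases it may hold less often.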